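The six-membered ring of `Cl[C:5]1=[CH:2][C@@H:6](c2ccccc2)[N:1]=[N:4][CH2:9]1` holds four carbon atoms and two nitrogen atoms. Chlorine stands on C5, which is doubly bonded to C2, and C2 carries a single hydrogen. C6, the one stereocentre, bears the phenyl group and a hydrogen and is joined to C2 and to N1. C9 is a methylene group between C5 and N4. N1 and N4 are doubly bonded to each other, so the ring contains an azo unit flanked by two saturated carbons, C6 on one side and C9 on the other. The step in question is `Cl[C:5]1=[CH:2][C@@H:6](c2ccccc2)[N:1]=[N:4][CH2:9]1>>Cl[C:5](/[CH:2]=[CH:6]/c1ccccc1)=[CH2:9].[N:1]#[N:4]`. The nitrogen pair is tied to the carbon frame by two bonds alone, and C6-N1 and C9-N4 break in this step. Each carbon that gives up a nitrogen is left one bond short, and so is each nitrogen. C6-C2 rises to a double bond and C5-C9 rises to a double bond, while C2-C5 drops to a single bond. N4-N1 rises to a triple bond, and the nitrogen pair departs as `N#N`. All six changes lie in the ring, and none touches chlorine, the phenyl group or any hydrogen. Every pair of atoms bonded in the products was already bonded in the reactant. The ring has opened to the diene `[CH2:9]=[C:5](Cl)/[CH:2]=[CH:6]/c1ccccc1`, a chain of four carbons with C9 as its terminal methylene group. C6 has three neighbours in the diene, and the stereocentre of the ring is gone. As drawn, the phenyl group and C5 stand trans across C6-C2. Chlorine and phenyl are each attached to one of the two double bonds of the diene. How high is the saddle point on the way from this ring to the two products?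

No structure was relaxed in a solvent: each number there rests on single points at the gas-phase geometries and is set against the gas phase; energies are electronic, at B3LYP-D3(BJ)/def2-SVP, the barrier counted from the minimum at the reactant end of the path; 0.5 kcal/mol or less counts as about the same. For this step the calculation gives a barrier of 6.3 kcal/mol in the gas phase. Acetonitrile raises the barrier by 1.0 kcal/mol in the conductor-like model and raises it by 1.6 kcal/mol in SMD. C5 and C6 are the two ring carbons that bear a substituent other than hydrogen. Toluene raises the barrier by 0.6 kcal/mol in the conductor-like model and raises it by 1.0 kcal/mol in SMD. Between the two solvents in the conductor-like model the barrier differs by 0.4 kcal/mol, which counts as about the same. The charges are IAO charges. The labelled atoms are the six ring atoms as drawn, the carbons C2, C5, C6 and C9 and the nitrogens N1 and N4: at them C6-N1 and C9-N4 break, C6-C2 and C5-C9 rise to double bonds, N4-N1 rises to a triple bond, and C2-C5 drops to a single bond. At the transition state the labelled atoms bear about as much charge, signs aside, as at the reactant end of the path. Of every 100 steps computed alike whose labelled atoms bear about as much charge, signs aside, at the transition state, acetonitrile in the conductor-like model lowers the barrier in 51, leaves it about the same in 33 and raises it in 16: this step is one of the 16 with the higher barrier; in SMD acetonitrile raises this step's barrier.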